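The reactant `C#[C:5][CH2:9][O:4][C:2](=O)C(N)=O` is an ester. Its acyl carbon C2 carries a carbonyl oxygen and, next to it, a primary amide carbonyl. The ester oxygen O4 links C2 to the methylene carbon C9, and C9 is bonded to C5, the inner carbon of a terminal alkyne. The products are `C=O` and `C#CC(=O)C(N)=O`.

Which bonds have to change? C2-C5 forms. C9-C5 breaks, and C2-O4 breaks. C9-O4 rises to a double bond, and these two atoms leave as the small product. The reacting atoms C2, O4, C9 and C5 make a ring of four atoms at the transition state.

What would one expect from the structures alone? The forecaster reasoned that a four-centre exchange of this kind should be costly. It thought that the carbonyl group beside C2 would make that carbon electrophilic, which should help the new carbon-carbon bond to start. The forecaster judged O4 to be the natural leaving partner of an acyl carbon, so C2-O4 was expected to loosen first. The forecaster thought that nothing would weaken C9-C5 at the start, so that bond should break only once the acyl group had largely arrived. The forecaster pictured two events in succession along the path, and it expected a late transition state since the scission of C9-C5 should be the most expensive event.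

Two conventions are needed for what comes next. On the energies, unless something else is named, an energy here is an electronic energy at B3LYP-D3(BJ)/def2-SVP in the gas phase, and a barrier is counted from the minimum at the reactant end of the path. On the bonds, bond orders are Wiberg bond orders in the IAO basis.

Where does the top of the path lie, and how do the three bonds of the ring stand there? In the calculation, 55% into the stretch of the path in which the bonds change, the electronic energy at B3LYP-D3(BJ)/def2-SVP in the gas phase stands at 71.1 kcal/mol above the minimum at the reactant end of the path; C2-C5 is 1.66 Å long (bond order 0.65), C9-C5 is 1.67 Å long (0.70), C2-O4 is 1.98 Å long (0.31). Regarding the place of the saddle: the blind forecast that the transition state would be late does not hold: judged by how far the bond changes have come, the transition state is central.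

How high is the climb? The path's own level yields a 71.1 kcal/mol barrier in electronic energy above the minimum at the reactant end of the path at B3LYP-D3(BJ)/def2-SVP in the gas phase. A single-point energy on the same geometry gives a 77.6 kcal/mol barrier in electronic energy above the minimum at the reactant end of the path at ωB97M-V/def2-TZVP//B3LYP-D3(BJ)/def2-SVP in the gas phase. The blind forecast of 60.0 kcal/mol for the barrier in electronic energy above the minimum at the reactant end of the path at B3LYP-D3(BJ)/def2-SVP in the gas phase came out 11.1 kcal/mol too low.

Do the two breaking bonds go together or one after the other? The place at which each has covered the middle of its change can be compared: C2-O4 reaches half of its change at 41% of the stretch of the path in which the bonds change, and C9-C5 reaches half of its change at 63% of that stretch. Turning to the sequence, the blind forecast that C2-O4 would change before C9-C5 along the path holds: along the path C9-C5 lags behind C2-O4.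

Does that sequence split the path into separate events? As to the shape of the path, the forecast that the path would run in two stages does not hold: the path runs in one stage.

What remains to look at is the product end, where the acyl group sits on the alkyne carbon and the small carbonyl fragment is leaving. There, 98% into the stretch of the path in which the bonds change, the electronic energy at B3LYP-D3(BJ)/def2-SVP in the gas phase stands at 42.8 kcal/mol above the minimum at the reactant end of the path; C2-C5 is 1.47 Å long (bond order 0.99), C9-C5 is 2.38 Å long (0.08), C2-O4 is 2.43 Å long (0.03).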